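The bond to be made in `C/[N:1]=[CH:5]/[C:9](C)=[CH:3]/C>>C[N:1]1[CH:5]=[C:9](C)[CH:3]1C` is C3-N1, and none is broken outright. The steps of its class are taken from two public data sets and computed anew: those in which the same pattern of bonds between the same elements forms, breaks and changes in order.

The reactant, `C/[CH:3]=[C:9](C)/[CH:5]=[N:1]/C`, is a single neutral open-chain molecule: an imine whose carbon is joined to a carbon-carbon double bond. Six carbons and one nitrogen make up its skeleton, and four of these atoms react, lying in the row N1, C5, C9, C3. N1 carries a methyl group and is double-bonded to C5. C5 carries one hydrogen and is single-bonded to C9. C9 carries a methyl group and is double-bonded to C3. C3, at the other end of the row, carries one hydrogen and a methyl group. The ends of the row, N1 and C3, share no bond in the reactant, and the molecule has no ring. The three methyl groups and the two hydrogens stay on the atoms that carry them, and no atom leaves or joins.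

Four bonds change. C3-N1 forms between the two ends of the row. C9-C3 drops to a single bond. C9-C5 rises to a double bond. C5-N1 drops to a single bond.

The product, `CC1=CN(C)C1C`, is an azetine, an isomer of the reactant, with a four-membered ring of one nitrogen and three carbons. Its nitrogen now bears three single bonds, to two ring carbons and its methyl group, and the ring carbon beside it with a hydrogen and a methyl group is now saturated. The one double bond of the molecule lies inside the ring, between the carbon with the lone hydrogen and the carbon with the methyl group.

On geometries from B3LYP-D3(BJ)/def2-SVP throughout: electronic energies in the gas phase, with barriers from the minimum at the reactant end of the path. From M06-2X/def2-TZVP to ωB97M-V/def2-TZVP this step's barrier goes from 47.1 kcal/mol to 45.6 kcal/mol: by -1.5 kcal/mol. The class's own record, 261 steps computed alike: a median move of -1.6 kcal/mol, eight of ten from -2.2 kcal/mol to -1.2 kcal/mol: this step lies inside that span. The barrier at M06-2X/def2-TZVP with the class's median added came within 0.6 kcal/mol of the barrier at ωB97M-V/def2-TZVP in eight of ten or more of these steps: allow for as much on a next step of the class. On this step itself 47.1 kcal/mol with the median added gives 45.5 kcal/mol, 0.1 kcal/mol from the 45.6 kcal/mol at ωB97M-V/def2-TZVP: within that allowance; taken as it is, the barrier at M06-2X/def2-TZVP misses that at ωB97M-V/def2-TZVP by 1.5 kcal/mol; this step is itself among the 261 steps counted.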